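In the reaction as drawn, `[BH3-:4][NH3+:8].C/[CH:2]=[N:7]/c1ccc(OC(F)(F)F)cc1>>[BH2:4][NH2:8].C[CH2:2][NH:7]c1ccc(OC(F)(F)F)cc1`, the imine carbon C2 bears a methyl group, and the imine nitrogen N7 bears an aryl ring with a trifluoromethoxy group para to N7. The step drawn here, read from left to right, is a transfer of two hydrogens from an amine borane to an imine. The left side holds two molecules. The amine borane is ammonia borane, drawn with a formal negative charge on B4 and a formal positive charge on N8; among its hydrogens are H4 on B4 and H8 on N8. The imine carries no formal charge, and its C2-N7 bond is drawn double. The right side also holds two molecules. One is aminoborane, in which B4 and N8 each carry two hydrogens and neither carries a formal charge as drawn. The other is a secondary amine, formed from the imine. Two bonds are new on the product side: H4-C2 and H8-N7. Two bonds are gone: B4-H4 and H8-N8. C2-N7 drops to a single bond. C2 now carries two hydrogens, and with its methyl group it makes up an ethyl group on N7. N7, which held no hydrogen on the left, now holds the former H8. The two atoms that give up a hydrogen, B4 and N8, are bonded to each other, and so are the two atoms that take one up, C2 and N7. For both reaction energies the reactant side's energy is taken off the product side's: a difference between the separate, relaxed molecules of the two sides; geometries, harmonic frequencies and energies are all computed at B3LYP-D3(BJ)/def2-SVP in the gas phase; in this class two molecules become two others. This step has an electronic reaction energy of -30.9 kcal/mol; with zero-point energy it stands at -29.0 kcal/mol: a correction of +1.9 kcal/mol. Zero-point energy is what vibrations hold even at absolute zero: the correction is the product side's zero-point energy less the reactant side's. For the 2,071 computed steps of whatever class in which two molecules become two others, the largest with 23 non-hydrogen atoms, the corrections centre on a median of +1.2 kcal/mol, with four in five between -0.2 kcal/mol and +1.8 kcal/mol; for a step whose class is not counted, that gives: electronic reaction energy plus 1.2 kcal/mol, margin 1.4 kcal/mol. A step run backwards has the opposite correction, though, so that estimate holds only for steps like those counted. The 127 steps counted for this class have their median correction at +1.7 kcal/mol, and four in five of the corrections lie between +1.3 kcal/mol and +2.1 kcal/mol; the step told here stands inside that range. The finer rule puts the reaction energy with zero-point energy of a further step of the class at its electronic reaction energy plus 1.7 kcal/mol, margin 0.4 kcal/mol, that range's farthest reach from its median; the two margins come from how far the corrections scatter; the error of the level itself is in neither. Here the rule by the count of molecules yields -29.7 kcal/mol and the calculation -29.0 kcal/mol: a gap of 0.7 kcal/mol, inside that rule's margin of 1.4 kcal/mol. The class's rule on this step: -30.9 kcal/mol plus 1.7 kcal/mol gives -29.2 kcal/mol, 0.2 kcal/mol from the computed -29.0 kcal/mol, inside the class's margin of 0.4 kcal/mol; on this step the class's rule is the closer of the two.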